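Which bonds have to be made and which have to be broken in `c1cc[c:7]2[c:9](c1)[C@@H:8](c1ccncc1)[CH2:1]2>>c1cc[c:7](=[CH2:1])/[c:9](=[CH:8]/c2ccncc2)c1`, and how high is the barrier?

As drawn, from left to right, this step is an electrocyclic ring opening of a cyclobutene.

Let us take the bonds one at a time, straight from the drawing. One bond has to break, C1-C8, and no bond forms between atoms that were apart. The remaining changes are changes of order: C1-C7 rises to a double bond, C9-C8 rises to a double bond, and C9-C7 drops to a single bond.

Now let us place those atoms. The reactant is a neutral molecule with a four-membered ring fused to a benzene ring. Going around the four-membered ring, the atoms are C1, C7, C9 and C8. C7 and C9 are the two fusion carbons, shared by both rings, and C9-C7 is the bond that the rings have in common. C1 is a methylene carbon with two hydrogens, bonded to C7 and C8. C8 is a stereocentre. It carries one hydrogen and a pyridine ring, attached through the ring carbon opposite the nitrogen, and it is bonded to C9 and C1.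

In the product, also neutral and an isomer of the reactant, the four-membered ring is gone. The six-membered carbon ring now bears two exocyclic double bonds on neighbouring carbons: C7 holds a methylene end, C1, and C9 holds C8, which keeps its hydrogen and its pyridine ring. The stereocentre at C8 is gone, and the drawing places the pyridine ring trans to C7 across C9-C8.

Electronic energies in the gas phase, barriers from the reactant at its lowest located minimum; both levels on geometries from B3LYP-D3(BJ)/def2-SVP.

The barrier of this step: 38.7 kcal/mol at M06-2X/def2-TZVP; 40.7 kcal/mol at ωB97M-V/def2-TZVP; the move, +2.0 kcal/mol.

Its class, 208 steps computed alike, has a median of +0.3 kcal/mol for that change, with eight of ten from 0.0 kcal/mol to +0.9 kcal/mol: this step lies over the upper end of that span.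

The class's median move, +0.3 kcal/mol, is small: what counts on a next step of this class computed alike is the allowance: the barrier at M06-2X/def2-TZVP with the median added came within 0.6 kcal/mol of the barrier at ωB97M-V/def2-TZVP in eight of ten or more of these steps.

For this step the sum did not come within the allowance: 39.0 kcal/mol, 1.7 kcal/mol from its barrier at ωB97M-V/def2-TZVP.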